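`CC[C:7](C)=[C:6]=O.COC(=O)OC[CH:8]=[O:9]`

What happens to the barrier of this ring closure when the ethyl group on C7 is swapped for a methoxy group?

Let us start with the drawings, before any energy. The ethyl member is `CC[C:7](C)=[C:6]=O.COC(=O)OC[CH:8]=[O:9]>>CC[C@@:7]1(C)[C:6](=O)[O:9][C@@H:8]1COC(=O)OC`, and the methoxy member is `CO[C:7](C)=[C:6]=O.COC(=O)OC[CH:8]=[O:9]>>COC(=O)OC[C@@H:8]1[C@@:7](C)(OC)[C:6](=O)[O:9]1`. In both, C7 carries a methyl group beside the group that varies, and C7 is double-bonded to C6, which also carries an oxygen. The partner in both is the same aldehyde, `COC(=O)OC[CH:8]=[O:9]`, with C8 double-bonded to O9. The new bonds are C7-C8 and C6-O9. The product is drawn with a four-membered ring. The group we change therefore sits directly on C7, an atom on which a new bond forms.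

Before any calculation, a forecaster looked at these structures. The forecaster reasoned that the attack of O9 on C6 would be the dominant event. It expected the methoxy group to pass its lone pair into the cumulated system and leave C6 less attractive to O9, and it mistakenly thought that this would stabilise the ketene before reaction, whereas an alkoxy group destabilises a ketene relative to an alkyl group. On that premise, the forecaster judged that the ethyl group would offer no such stabilisation and that C6 would stay more electrophilic. It thought any help from methoxy at C7 would be secondary. The forecaster concluded that the ethyl member would have the lower barrier, and it guessed a figure for the gap.

Energies are given in electronic energy at ωB97M-V/def2-TZVP//B3LYP-D3(BJ)/def2-SVP in the gas phase, unless something else is named, and a barrier is counted from the separated molecules. As for the direction, the blind forecast that the ethyl member would have the lower barrier does not hold: the barrier in electronic energy above the separated molecules at ωB97M-V/def2-TZVP//B3LYP-D3(BJ)/def2-SVP in the gas phase for the ethyl member, 23.4 kcal/mol, is higher than that for the methoxy member, 14.8 kcal/mol. The blind forecast of 1.5 kcal/mol for the gap by which the ethyl member would lie below the other, both barriers taken in electronic energy above the separated molecules at ωB97M-V/def2-TZVP//B3LYP-D3(BJ)/def2-SVP in the gas phase, came out 10.1 kcal/mol too large. Going from the methoxy member to the ethyl member, the barrier in electronic energy above the separated molecules at ωB97M-V/def2-TZVP//B3LYP-D3(BJ)/def2-SVP in the gas phase of the ethyl member lies 8.6 kcal/mol above that of the methoxy member.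

Now look at the two transition states, one bond at a time. The varied group sits on C7. The bond to ask about next is C7-C8. Here the calculation finds that C7-C8 at the transition state of the methoxy member, 2.28 Å, is longer than that bond at the transition state of the ethyl member, 2.22 Å. Then comes the other new bond, where C6-O9 at the transition state of the methoxy member, 2.03 Å, is longer than that bond at the transition state of the ethyl member, 1.94 Å.

Bond orders come in at this point: the bond orders are of Wiberg's kind, in the IAO basis, at B3LYP-D3(BJ)/def2-SVP. How far have the two new bonds come? The mean share of their change in bond order that the two forming bonds have made at the transition state of the methoxy member, 28%, is smaller than that at the transition state of the ethyl member, 34%, and the transition state is early in both members. And how evenly do they change? The synchronicity at the transition state of the methoxy member, 0.97, and that at the transition state of the ethyl member, 0.94, are about the same.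

Now look at where the step ends: the reaction energy in electronic energy between the separate, relaxed molecules of the two sides at ωB97M-V/def2-TZVP//B3LYP-D3(BJ)/def2-SVP in the gas phase for the methoxy member, -44.0 kcal/mol, is lower than that for the ethyl member, -37.8 kcal/mol. Beside the barriers we began with stands a second pair: the barrier in electronic energy above the separated molecules at B3LYP-D3(BJ)/def2-SVP in the gas phase for the ethyl member, 18.9 kcal/mol, is higher than that for the methoxy member, 9.3 kcal/mol.

And how does the C7-C8 distance at the transition state stand beside the barrier?

In this pair the lower barrier in electronic energy above the separated molecules at ωB97M-V/def2-TZVP//B3LYP-D3(BJ)/def2-SVP in the gas phase goes with the longer C7-C8 distance at the transition state.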